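`C/[N+:5]([CH2-:6])=[CH:10]\[C:9](C)=[O:3].N#CC[C:4]#[CH:7]>>C[N:5]1[CH2:6][C:4](CC#N)=[CH:7][C@@H:10]1[C:9](C)=[O:3]`

`C/[N+:5]([CH2-:6])=[CH:10]\[C:9](C)=O.c1cc([C:4]#[CH:7])ccn1>>C[N:5]1[CH2:6][C:4](c2ccncc2)=[CH:7][C@@H:10]1[C:9](C)=O`

The pair shown is made of two reactions of a single class: from left to right as drawn, a 1,3-dipolar cycloaddition of an azomethine ylide to an alkyne each time.

The single change between the two structures is the group on C4: the cyanomethyl member has a cyanomethyl group there, the 4-pyridyl member a 4-pyridyl group. The left-hand side of each reaction holds two molecules. One is the same azomethine ylide in both members: N5 carries a positive charge, a methyl group, a double bond to C10 and a single bond to the methylene end C6, which carries a negative charge, and C10 bears an acetyl group through C9. The other is a terminal alkyne, with the triple bond C7-C4, a hydrogen on C7 and the varied group on C4. The right-hand side of each reaction holds one molecule, a five-membered ring with one nitrogen. Its ring atoms run N5, C6, C4, C7, C10 and back to N5. The right-hand side has two bonds that the left-hand side lacks: C10-C7 forms and C6-C4 forms. No drawn bond breaks. C7-C4 is a double bond on the right, the carbon-nitrogen double bond of the ylide is a single bond there, and both formal charges are gone. In the cyanomethyl member a methylene carbon joins C4 to the cyano group, which stands one atom beyond it. In the 4-pyridyl member the ring carbon opposite the pyridine nitrogen is bonded directly to C4. On both sides of both reactions the group sits on C4, an atom whose bonds change.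

For both members the reaction energy is taken between the separate, relaxed molecules of the two sides, right-hand side less left-hand side; reaction energies are ranked with their signs, the more negative being the lower, and not ranked at 1.0 kcal/mol or less apart; the structures of reactants and products were optimised once, in the gas phase, and both media use them; the reaction energies compared are electronic ones, from the single level B3LYP-D3(BJ)/def2-SVP.

In the gas phase, -73.9 kcal/mol is computed as the reaction energy of the cyanomethyl member, -71.8 kcal/mol as that of the 4-pyridyl member; the difference comes to 2.1 kcal/mol, and the lower value belongs to the cyanomethyl member.

In a conductor-like polarizable continuum model of toluene the cyanomethyl member shows a reaction energy of -71.6 kcal/mol, the 4-pyridyl member one of -69.9 kcal/mol; the two differ by 1.7 kcal/mol, with the cyanomethyl member the lower.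

Run the 4-pyridyl member's reaction forwards and the cyanomethyl member's backwards, on paper: the energy of that exchange is the 4-pyridyl member's reaction energy less the cyanomethyl member's.

Between the gas phase and the conductor-like model of toluene the shifts in reaction energy are +2.3 kcal/mol for the cyanomethyl member, +1.9 kcal/mol for the 4-pyridyl member: the difference goes from +2.1 kcal/mol to +1.7 kcal/mol, a change of 0.4 kcal/mol.

Within the class (545 counted pairs from 374 reactions), the median shift of a reaction energy is 2.3 kcal/mol in size, the median change of a difference 0.4 kcal/mol; eight in ten differences change by 0.8 kcal/mol or less; a lower member is named in the gas phase in 468 pairs; in the conductor-like model of toluene that member stays lower in 462, gives way in none, and the call is too close in 6; that count includes this pair.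

If the pair is a new one of this class, the difference in the conductor-like model of toluene can be put equal to the one in the gas phase, a rule that is off by 0.8 kcal/mol or less eight times out of ten; in 462 of the 468 ranked pairs the lower member stays the same; for a single reaction energy the median shift is 2.3 kcal/mol, two times the difference's 0.4 kcal/mol or more; the counts compare one setting with the other and give no verdict on the continuum model.

For this pair the rule is off by 0.4 kcal/mol, a miss within the 0.8 kcal/mol that covers eight pairs in ten; in the gas phase as in the conductor-like model of toluene, the lower reaction energy belongs to the cyanomethyl member.

How often such an estimate holds was counted on some computed cases of the class; for further cases it may hold less often.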